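`[H]/N=C(N)\[CH:3]=[C:9](\[NH2:8])[CH2:2]C`

Let us start with the bonds. C2-C3 forms and C2-C9 breaks; that is the whole traffic in sigma bonds. We draw the starting material, `[H]/N=C(N)\[CH:3]=[C:9](\[NH2:8])[CH2:2]C`, and we see an ethyl group whose methylene carbon C2 is attached to C9. C9 also carries the amino nitrogen N8 and is drawn with a double bond to C3. C3 in turn is joined to the amidine carbon. In the product, `[H]/N=C(/N)[CH:3]([C-:9]=[NH2+:8])[CH2:2]C`, the ethyl group has left C9 and now hangs on the neighbouring carbon C3. So this is a shift of an alkyl group from one carbon to the adjacent one.

What remains on C9? As drawn, C9 keeps just two partners, C3 and N8, and bears a formal negative charge, while N8 bears a formal positive one. In the drawing C9-C3 drops to a single bond, and C9-N8 rises to a double bond.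

At the saddle point the migrating carbon C2 bridges its old and its new partner, so C2, C3 and C9 form a three-membered ring of reacting atoms, and the changing bond C9-N8 lies outside that ring.

Now we have to fix a convention, and here the level is B3LYP-D3(BJ)/def2-SVP in the gas phase and the energies are given in electronic energy, unless something else is named; a barrier is counted from the minimum at the reactant end of the path. The saddle point and the two minima beside it were optimised there, and every other level is a single point on those structures.

Our questions, then. How high is the barrier for pushing an ethyl group across in this way? What do the other levels give for it? And what does the step cost from minimum to minimum?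

For the barriers we go through the levels one name after another: with the saddle point and the minima on both sides kept as optimised at B3LYP-D3(BJ)/def2-SVP, the barrier in electronic energy above the minimum at the reactant end of the path in the gas phase comes to 79.5 kcal/mol at B3LYP-D3(BJ)/def2-SVP, 80.0 kcal/mol at B3LYP/def2-SVP, 79.1 kcal/mol at M06-2X/def2-TZVP and 78.4 kcal/mol at ωB97M-V/def2-TZVP.

For the reaction energies we begin with the geometry's own level, where we have a reaction energy of 37.3 kcal/mol in electronic energy between the minima at the two ends of the path at B3LYP-D3(BJ)/def2-SVP in the gas phase. Next on the board stands a reaction energy of 37.6 kcal/mol in electronic energy between the minima at the two ends of the path at B3LYP/def2-SVP//B3LYP-D3(BJ)/def2-SVP in the gas phase. Then we write a reaction energy of 36.6 kcal/mol in electronic energy between the minima at the two ends of the path at M06-2X/def2-TZVP//B3LYP-D3(BJ)/def2-SVP in the gas phase. The fourth entry is a reaction energy of 34.5 kcal/mol in electronic energy between the minima at the two ends of the path at ωB97M-V/def2-TZVP//B3LYP-D3(BJ)/def2-SVP in the gas phase.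

Now the shifts of the barrier, in the same order of levels. We note that in electronic energy in the gas phase, the change from B3LYP-D3(BJ)/def2-SVP to B3LYP/def2-SVP//B3LYP-D3(BJ)/def2-SVP moves the barrier, counted from the minimum at the reactant end of the path, by 0.4 kcal/mol, which counts as about the same. Next, in electronic energy in the gas phase, the change from B3LYP-D3(BJ)/def2-SVP to M06-2X/def2-TZVP//B3LYP-D3(BJ)/def2-SVP moves the barrier, counted from the minimum at the reactant end of the path, by 0.4 kcal/mol, which counts as about the same. Finally, in electronic energy in the gas phase, the change from B3LYP-D3(BJ)/def2-SVP to ωB97M-V/def2-TZVP//B3LYP-D3(BJ)/def2-SVP lowers the barrier, counted from the minimum at the reactant end of the path, by 1.2 kcal/mol.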